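In the reaction `COC(OC)/[N:4]=[C:9](\C)[O:8][C:5](C)=O>>COC(OC)[N:4]([C:9](C)=[O:8])[C:5](C)=O`, the bond N4-C5 forms and the bond O8-C5 breaks. The step drawn here, read from left to right, is a Mumm rearrangement. The left side is one neutral open-chain molecule, an isoimide, and the right side is one neutral open-chain molecule, an imide, with the same atoms in the same number. On the left, N4 is joined to C9 by a double bond, and O8 is the bridging oxygen between C9 and C5. C5 is the carbon of an acetyl group: it bears a methyl group and a carbonyl oxygen, and its remaining bond is the one to O8. N4 bears a dimethoxymethyl group, and C9 bears a methyl group. On the right, the new bond N4-C5 joins that acetyl group to nitrogen, and O8-C5 is gone. C9-O8 rises to a double bond, and C9-N4 drops to a single bond. O8 is a carbonyl oxygen on the right. N4 there is an imide nitrogen with two acetyl groups, one built on C5 and one built on C9. The level is B3LYP-D3(BJ)/def2-SVP in the gas phase, for geometries and harmonic frequencies too; the two reaction energies told here are taken between the reactant and the product, each at its lowest located minimum, as the product side's energy less the reactant side's; throughout this class one molecule becomes another; free energies are for ideal gases at 298.15 K, each species at 1 atm. This step's reaction energy is -18.5 kcal/mol in electronic energy and -16.8 kcal/mol in free energy: a correction of +1.7 kcal/mol. By itself the entropy term is +1.1 kcal/mol: no molecule is gained or lost, so little free motion is traded for vibration or back; the rest of the correction, +0.6 kcal/mol, is zero-point energy and thermal enthalpy. Class aside, over 14,077 computed steps in which one molecule becomes another, none larger than 26 non-hydrogen atoms, the corrections have their median at 0.0 kcal/mol; -1.7 kcal/mol to +2.8 kcal/mol holds four in five; so a step of no known class is estimated by its electronic reaction energy unchanged, with 2.8 kcal/mol as the margin. Set apart as this class, 147 counted steps show a median correction of +1.7 kcal/mol, with +1.0 kcal/mol to +2.3 kcal/mol for four in five; this step lies inside that range. To estimate the reaction energy in free energy of a further step of this class, add 1.7 kcal/mol to its electronic reaction energy and allow 0.7 kcal/mol (how far that range reaches from its median); the two margins come from how far the corrections scatter; the error of the level itself is in neither. Here the rule by the count of molecules leaves -18.5 kcal/mol as it stands, and the calculation gives -16.8 kcal/mol: a gap of 1.7 kcal/mol, inside that rule's margin of 2.8 kcal/mol. With the class's median, -18.5 kcal/mol plus 1.7 kcal/mol, the estimate for this step, -16.8 kcal/mol, meets the computed value to the tenth; of the two the class's rule lands nearer.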